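`C[Si](C)(C)O[C@@H:4]1[CH:7]=[CH:8][C:6]1=O>>C[Si](C)(C)O/[CH:4]=[CH:7]\[CH:8]=[C:6]=O`

`C[Si](C)(C)C[C@@H:4]1[CH:7]=[CH:8][C:6]1=O>>C[Si](C)(C)C/[CH:4]=[CH:7]\[CH:8]=[C:6]=O`

Read from left to right, both reactions drawn here are of one class: each is an electrocyclic ring opening of a cyclobutenone to a vinylketene.

The trimethylsiloxy member and the (trimethylsilyl)methyl member start from the same core, a four-membered carbon ring with a ketone and one ring double bond. Walk round that ring and C6 is the ketone carbon, C8 and C7 carry the double bond, and C4 is the saturated carbon, with one hydrogen and the side group on it, bonded back to C6. In both reactions C6-C4 breaks, and no new bond forms. That opens the ring. C6-C8 rises to a double bond, C7-C4 rises to a double bond, and C8-C7 drops to a single bond. The ketone oxygen stays on C6 throughout. The one thing changed is the group on C4. The trimethylsiloxy member has a trimethylsiloxy group there, attached through oxygen; the (trimethylsilyl)methyl member has a (trimethylsilyl)methyl group, attached through a methylene carbon. In each, one atom stands between C4 and a silicon bearing three methyl groups. C4 is an end of the bond that breaks, so the group sits directly on a reacting atom. Each product is an open chain, C4, C7, C8, C6, ending in a ketene at C6, with the group still on C4.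

Two barriers that lie 1.0 kcal/mol or less apart count as too close to call; the energies in both media rest on the geometries optimised in the gas phase; the zero of both barriers is the reactant at its lowest located minimum; every barrier below is an electronic energy at B3LYP-D3(BJ)/def2-SVP.

The trimethylsiloxy member's barrier stands at 34.1 kcal/mol and the (trimethylsilyl)methyl member's at 30.5 kcal/mol in the gas phase; the gap is 3.6 kcal/mol, and the lower barrier is the (trimethylsilyl)methyl member's.

In a conductor-like polarizable continuum model of acetonitrile one finds a barrier of 34.8 kcal/mol for the trimethylsiloxy member and of 31.3 kcal/mol for the (trimethylsilyl)methyl member; the (trimethylsilyl)methyl member's is the lower by 3.5 kcal/mol.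

The change from the gas phase to the conductor-like model of acetonitrile moves the trimethylsiloxy member's barrier by +0.7 kcal/mol and the (trimethylsilyl)methyl member's by +0.8 kcal/mol; the gap between the two, counted as the (trimethylsilyl)methyl member's barrier less the trimethylsiloxy member's, changes from -3.6 kcal/mol to -3.5 kcal/mol, by 0.1 kcal/mol.

For the 350 pairs counted in this class, which 307 reactions make up, the sizes of the moves have these medians: 1.4 kcal/mol for a barrier, 0.4 kcal/mol for a gap; for eight of ten gaps the move is 0.7 kcal/mol or less; 237 of the pairs have a gap that is called in the gas phase: in the conductor-like model of acetonitrile the order is kept in 213 of these, turned round in none and too close to call in 24; this pair is one of those counted.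

With a further pair of the class in view, the estimate of the gap in the conductor-like model of acetonitrile is the gap in the gas phase, to within 0.7 kcal/mol in eight cases of ten; a barrier by itself moves by 1.4 kcal/mol in the median, at least twice as far as a gap (0.4 kcal/mol); what is counted is what the change of medium does to a pair's gap, not the error of the continuum model.

Worked on this pair: a move of 0.1 kcal/mol, within the allowance of 0.7 kcal/mol; the order of the two holds, with the (trimethylsilyl)methyl member the lower in the gas phase as in the conductor-like model of acetonitrile.

How often such an estimate holds was counted on some computed cases of the class; for further cases it may hold less often.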